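The groups on the reacting atoms can be read straight from the drawing: `C[S:8]C.Fc1cc(F)cc([C:2](=[O:3])[O:9][OH:1])c1>>C[S:8](C)=[O:1].Fc1cc(F)cc([C:2]([OH:3])=[O:9])c1`. As drawn, from left to right, this step is an oxidation of a sulfide or thiophene at sulfur by a peracid.

On the left stand two molecules. The sulfide is dimethyl sulfide: S8 carries two methyl groups and has no bond to oxygen. The peracid has its reacting atoms in a chain attached to an aromatic ring. C2 is bonded directly to a ring carbon, and the ring bears two fluorine atoms, each meta to that carbon. C2 also bears O3 as its carbonyl oxygen and O9 through a single bond. O9 is bonded to O1, and O1 bears H1, so the peroxide link O1-O9 lies between the carbonyl carbon and the hydrogen. The methyl groups, the ring and the fluorine atoms take no part in the bond changes as drawn.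

Two bonds form and two break. S8-O1 forms and O1-O9 breaks, so O1 passes from the peracid to sulfur. O1-H1 breaks and H1-O3 forms, so the hydrogen passes from O1 to the old carbonyl oxygen. C2 keeps both of its oxygens, but their roles change places: C2-O3 drops to a single bond, and O9-C2 rises to a double bond. The products are dimethyl sulfoxide, in which S8 now bears O1 beside its two methyl groups, and a difluorobenzoic acid, in which O9 is the new carbonyl oxygen and O3 is a hydroxyl oxygen bearing the former H1.

Barriers from the separated molecules, in electronic energy, in the gas phase, on geometries optimised at B3LYP-D3(BJ)/def2-SVP. This step's barrier is 5.3 kcal/mol at B3LYP/def2-SVP and 2.1 kcal/mol at B3LYP-D3(BJ)/def2-SVP: it moves by -3.2 kcal/mol. For that change the class's median is -3.8 kcal/mol over 56 steps computed alike; eight of ten lie between -5.6 kcal/mol and -3.2 kcal/mol; this step lies at the upper edge of that span. For a next step of this class computed alike: add the class's median to the barrier at B3LYP/def2-SVP and allow for 1.8 kcal/mol: so near the sum came to the barrier at B3LYP-D3(BJ)/def2-SVP in eight of ten or more of these steps. On this step itself 5.3 kcal/mol with the median added gives 1.5 kcal/mol, 0.6 kcal/mol from the 2.1 kcal/mol at B3LYP-D3(BJ)/def2-SVP: within that allowance.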